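What sits at the atoms that react in `CO[C:5]1=[N:3][C@H:9](c2cccc([N+](=O)[O-])c2)[CH2:6]1>>CO[C:5](/[N:3]=[CH:9]/c1cccc([N+](=O)[O-])c1)=[CH2:6]`? C5 bears a methoxy group through its oxygen and carries the double bond to N3. C9 bears one hydrogen and a phenyl ring with a nitro group in the meta position, and it is a stereocentre as drawn. N3 has C5 and C9 as its two neighbours. C6 is a methylene group that links C5 and C9.

As drawn, from left to right, this step is a four-electron ring opening of a 1-azetine.

How is the reactant `CO[C:5]1=[N:3][C@H:9](c2cccc([N+](=O)[O-])c2)[CH2:6]1` built as a whole? Its four ring atoms run C5, N3, C9, C6 and back to C5. The methoxy group and the substituted phenyl ring stand outside the ring, and their own bonds are absent from the bonds that change.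

Which bond breaks? C6-C9 breaks, and the ring opens at that point. C6 and C9 become the two ends of an open chain. No new connection appears between any two atoms.

What becomes of the other bonds along the chain? C6-C5 rises to a double bond. N3-C9 rises to a double bond. C5-N3 drops to a single bond.

What is new in the product `[CH2:6]=[C:5](/[N:3]=[CH:9]/c1cccc([N+](=O)[O-])c1)OC`? C6 is now a methylene end, double-bonded to C5, and C5 still bears the methoxy group. C9 is double-bonded to N3 and bears its hydrogen and the substituted phenyl ring, and its stereocentre is gone. Every hydrogen stays on its atom: two on C6, one on C9. The product is an isomer of the reactant.

Both barriers count from the reactant at its lowest located minimum, at B3LYP-D3(BJ)/def2-SVP in the gas phase, with geometries and harmonic frequencies of that level; in this class one molecule passes through the saddle point. The energy that vibrations keep at absolute zero, the zero-point energy, differs between starting point and saddle point: that difference is added. In electronic energy 29.5 kcal/mol, with zero-point energy 27.7 kcal/mol: this reaction's correction comes to -1.8 kcal/mol. 329 reactions counted for the class: a median correction of -1.8 kcal/mol, four in five between -2.1 kcal/mol and -1.5 kcal/mol. For a further reaction of the class: its electronic barrier less 1.8 kcal/mol, margin 0.3 kcal/mol: enough in at least four of five counted reactions. For this reaction the median correction gives 27.7 kcal/mol, the computed barrier 27.7 kcal/mol: a gap of 0.0 kcal/mol, inside the margin.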